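`c1c(ccc(c1)[C@@H]1[CH2:3][N:1]([C:2]([CH3:4])=[O:6])[CH2:5][C@@]1(c1ccccc1)C)C(O)(C(F)(F)F)C(F)(F)F`

An acetyl group sits on the ring nitrogen N1 of a five-membered saturated ring. Its carbonyl carbon C2 carries oxygen O6 and methyl C4, and the methylene carbons C3 and C5 flank N1 within the ring: `c1c(ccc(c1)[C@@H]1[CH2:3][N:1]([C:2]([CH3:4])=[O:6])[CH2:5][C@@]1(c1ccccc1)C)C(O)(C(F)(F)F)C(F)(F)F`. The moving part is the bond C2-N1. The step is a rotation around the bond from carbon to nitrogen of a tertiary amide. Further round the ring, a quaternary carbon bonded to C5 bears methyl and phenyl, and the ring carbon bonded to C3 bears a para-substituted aryl carbinol with trifluoromethyl groups. Behind both energies and geometries stands a neural network potential, OrbMol v2.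

The forecaster traced the barrier mainly to the loss of donation from the nitrogen lone pair into the carbonyl as the acetyl group turned, with the nitrogen pyramidalizing at the transition state. With nothing around the molecule in the gas phase to support the more polar amide at the start, the forecaster placed the barrier a little under the usual condensed-phase values. A ring nitrogen of this pyrrolidine type seemed a good donor with its substituents tied back, which argued for a barrier slightly above that of a simple dimethyl amide. Methyl C4 lay beside C5 at the start, next to the crowded quaternary carbon, and this contact was taken to lift the starting minimum and trim the barrier a little. The fluorinated carbinol aryl group was judged too remote to matter, and the rotamers were taken as about equal in energy. The axis was pictured stretching almost to a single bond at the transition state, with the lower saddle placing the lone pair anti to the carbonyl oxygen.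

Counting starts at the starting minimum, with gas-phase electronic energy, if nothing else is said. The turn passes over a barrier of 17.6 kcal/mol in electronic energy. The path began from one starting conformer. The same crossing carries a free energy barrier of 17.7 kcal/mol at 298 K (low modes after Grimme). The guess of 16.3 kcal/mol for the barrier in electronic energy lay 1.3 kcal/mol too low. The end lies at -0.1 kcal/mol in electronic energy against the start, which counts as level, and in free energy at 298 K, end minus start is 0.0 kcal/mol. The side of O6 is held by C3 before the turn and by C5 after the turn. At the saddle point C3 and C5 straddle the carbonyl plane and lean toward O6. The torsion O6-C2-N1-C3 reads 61° at the saddle point, against about 0° before the turn and about -175° after the turn. At the saddle point the torsion O6-C2-N1-C5 comes to -61°; it is about 180° before the turn and about -5° after the turn. C2-N1 comes to 1.44 Å at the saddle point, against 1.36 Å before the turn and 1.36 Å after the turn. For the axis at the saddle point the forecast stood at 1.46 Å, 0.02 Å too long. At the saddle point the angle sum at N1 comes to about 330°; it is 360° before the turn and 359° after the turn. C2-C4 is 1.51 Å before the turn, 1.50 Å at the transition state and 1.51 Å after the turn, and before the turn C2-O6 is 1.22 Å, at the transition state 1.20 Å, after the turn 1.22 Å. The potential aims to copy ωB97M-V with def2-TZVPD. Methyl C4 stays bonded to C2 throughout, and no bond forms or breaks along the path. Only one of the two ways over the top was computed.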